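Notes to self on one saddle point and the several numbers that get called its barrier.

The bonds at stake in `COC(OC)[CH2:5][CH2:9][N+:2](C)(C)[CH2-:7]>>C[N:2](C)[CH3:7].COC(OC)[CH:5]=[CH2:9]`: H5-C7 forms, H5-C5 breaks and C9-N2 breaks. That makes one bond formed and two broken. Reading along the reactant, C7 is bonded to N2, N2 to C9, C9 to C5, and C5 to H5. C7 is the methylene end with the formal negative charge. N2 carries the formal positive charge and two methyl groups. C5 also holds the carbon with the two methoxy groups. On the product side, C5-C9 rises to a double bond in `C=CC(OC)OC`, and N2 ends up in the neutral `C[N:2](C)[CH3:7]`, where C7 has become a methyl group.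

The step drawn here, read from left to right, is an alpha',beta elimination of a free ammonium ylide over five centres, the ylide carbon taking the beta hydrogen, giving an alkene and a tertiary amine.

Questions for this step. How high is the saddle point above the reactant? How far does that figure move from one kind of energy to the next? What do other levels give on the same geometries?

The setting, unless another is named: electronic energy, ωB97M-V/def2-TZVP//B3LYP-D3(BJ)/def2-SVP, the gas phase; a barrier is measured from the reactant at its lowest located minimum. The calculation finds a 12.1 kcal/mol barrier above the reactant at its lowest located minimum, in electronic energy at ωB97M-V/def2-TZVP//B3LYP-D3(BJ)/def2-SVP in the gas phase.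

Now the kinds of energy, one at a time, starting from that reference number. With the zero-point term included, the climb comes out as a 10.7 kcal/mol barrier above the reactant at its lowest located minimum, in electronic energy with zero-point energy at ωB97M-V/def2-TZVP//B3LYP-D3(BJ)/def2-SVP in the gas phase.

The enthalpy of activation is the enthalpy of the saddle point minus the enthalpy of the reactant. Next comes a 10.5 kcal/mol barrier above the reactant at its lowest located minimum, in enthalpy at ωB97M-V/def2-TZVP//B3LYP-D3(BJ)/def2-SVP in the gas phase.

Moving on to free energy, the harmonic treatment gives an 11.4 kcal/mol barrier above the reactant at its lowest located minimum, in free energy (harmonic, 1 atm) at ωB97M-V/def2-TZVP//B3LYP-D3(BJ)/def2-SVP in the gas phase. Treating the low modes after Grimme gives an 11.0 kcal/mol barrier above the reactant at its lowest located minimum, in free energy (low modes after Grimme, 1 atm) at ωB97M-V/def2-TZVP//B3LYP-D3(BJ)/def2-SVP in the gas phase. Switching the standard state, the harmonic treatment gives an 11.4 kcal/mol barrier above the reactant at its lowest located minimum, in free energy (harmonic, 1 M) at ωB97M-V/def2-TZVP//B3LYP-D3(BJ)/def2-SVP in the gas phase and the Grimme treatment gives an 11.0 kcal/mol barrier above the reactant at its lowest located minimum, in free energy (low modes after Grimme, 1 M) at ωB97M-V/def2-TZVP//B3LYP-D3(BJ)/def2-SVP in the gas phase.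

Back to bare electronic energy, and on to the question of level, with the structures held fixed. On the geometries optimised at B3LYP-D3(BJ)/def2-SVP, the saddle point's and those of the minima on both sides, the barrier in electronic energy above the reactant at its lowest located minimum in the gas phase comes to 4.7 kcal/mol at B3LYP-D3(BJ)/def2-SVP, 11.5 kcal/mol at M06-2X/6-311+G(d,p), 10.2 kcal/mol at M06-2X/6-31G(d), 11.6 kcal/mol at M06-2X/def2-TZVP and 12.1 kcal/mol at ωB97M-V/def2-TZVP.

And measured against the level that produced the geometries? From B3LYP-D3(BJ)/def2-SVP to M06-2X/6-31G(d)//B3LYP-D3(BJ)/def2-SVP the barrier, counted from the reactant at its lowest located minimum, rises by 5.5 kcal/mol; both barriers are in electronic energy in the gas phase. From B3LYP-D3(BJ)/def2-SVP to M06-2X/6-311+G(d,p)//B3LYP-D3(BJ)/def2-SVP the barrier, counted from the reactant at its lowest located minimum, rises by 6.8 kcal/mol; both barriers are in electronic energy in the gas phase. From B3LYP-D3(BJ)/def2-SVP to M06-2X/def2-TZVP//B3LYP-D3(BJ)/def2-SVP the barrier, counted from the reactant at its lowest located minimum, rises by 6.9 kcal/mol; both barriers are in electronic energy in the gas phase.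

Last, where the step leads. The step has a reaction energy of -41.0 kcal/mol between the minima at the two ends of the path, in electronic energy at ωB97M-V/def2-TZVP//B3LYP-D3(BJ)/def2-SVP in the gas phase. The path also has a reaction energy of -46.0 kcal/mol between the minima at the two ends of the path, in electronic energy at B3LYP-D3(BJ)/def2-SVP in the gas phase.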